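In `C[Si:4](C)(C)[N:2]1C[C@H](C2CC2)[C:7]1=[O:8]>>C[Si:4](C)(C)[O:8][C:7]1=[N:2]C[C@@H]1C1CC1`, the bond to make is Si4-O8 and the bond to break is Si4-N2. The step drawn here, read from left to right, is a 1,3-shift of a silyl group from nitrogen to oxygen. On the left stands a beta-lactam, a four-membered ring that carries a trimethylsilyl group on its nitrogen and a cyclopropyl group on the carbon next to the carbonyl carbon. In the reactant, N2 has three neighbours: Si4, C7 and the ring methylene carbon. C7 is the carbonyl carbon, with O8 as its oxygen, and it also bonds to the ring carbon that bears the cyclopropyl group and one hydrogen. O8 has C7 as its one neighbour. Si4 carries three methyl groups. On the right stands a cyclic imidate with the trimethylsilyl group on its oxygen. N2-C7 rises to a double bond, and C7-O8 drops to a single bond. N2 now has two neighbours, C7 and the ring methylene carbon. O8 has two neighbours, C7 and Si4. Reaction energies are differences between the reactant and the product, each at its lowest located minimum; both levels are run on one set of geometries, from B3LYP-D3(BJ)/def2-SVP; all energies are electronic energies in the gas phase. At B3LYP-D3(BJ)/def2-SVP this step's reaction energy is 12.6 kcal/mol; at ωB97M-V/def2-TZVP it is 8.5 kcal/mol: the reaction energy shifts by -4.1 kcal/mol. Over 198 counted steps of this class, the median shift is -1.7 kcal/mol, with eight of ten between -2.9 kcal/mol and -1.3 kcal/mol; this step, one of those counted, lies under that span. On a further step of the class, the class's rule gives its reaction energy at ωB97M-V/def2-TZVP as the one at B3LYP-D3(BJ)/def2-SVP less 1.7 kcal/mol, give or take 1.2 kcal/mol, as far as that span reaches from the median; what the margin covers is the shift's spread among the counted steps, not the error of either level. This step by the rule: 12.6 kcal/mol less 1.7 kcal/mol comes to 10.9 kcal/mol, where ωB97M-V/def2-TZVP gives 8.5 kcal/mol, a gap of 2.4 kcal/mol, outside the margin.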